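Which groups sit on the reacting atoms? The step is drawn as `c1cc(/[CH:5]=[CH:9]\[CH2:7][O:4][CH:2]=[CH2:8])ccn1>>c1cc([C@H:5]([CH2:8][CH:2]=[O:4])[CH:9]=[CH2:7])ccn1`. In the reactant, C5 carries one hydrogen and a six-membered ring holding one nitrogen, joined through the ring carbon opposite the nitrogen. C5 is double-bonded to C9, and the nitrogen-bearing ring and C7 stand cis across that double bond. C7 is a methylene group bonded to O4, and O4 is bonded to C2, the inner carbon of a vinyl group whose methylene end is C8. So the chain C5, C9, C7, O4, C2, C8 is an allyl vinyl ether, with the nitrogen-bearing ring on its allyl terminus.

Which bonds must change to reach the product? One bond forms and one breaks: C8-C5 forms and O4-C7 breaks. C2-O4 rises to a double bond, giving an aldehyde group, and C8-C2 drops to a single bond. C7-C9 rises to a double bond, giving a vinyl group, and C9-C5 drops to a single bond.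

What does C5 become? In the product it bears four different groups: hydrogen, the nitrogen-bearing ring, the vinyl group through C9, and the methylene group C8 that leads on to the aldehyde carbon C2. C5 is therefore a stereocentre as drawn.

What shape do the reacting atoms take in this step? At the saddle point they form a ring of six atoms, a chair, running C5, C9, C7, O4, C2, C8 and back to C5.

Each number in a solvent rests on single points at the gas-phase geometries, in electronic energy at B3LYP-D3(BJ)/def2-SVP, and is set against the gas phase; the barrier is counted from the minimum at the reactant end of the path; up to 0.5 kcal/mol counts as about the same. The calculation finds a barrier of 28.0 kcal/mol in the gas phase.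

With the conductor-like model, acetonitrile lowers the barrier by 0.7 kcal/mol; toluene lowers it by 0.4 kcal/mol: the second counts as about the same as in the gas phase.

With SMD, acetonitrile lowers the barrier by 0.2 kcal/mol; toluene leaves it unchanged to the tenth of a kcal/mol: both count as about the same as in the gas phase.

The conductor-like model and SMD lie within 0.5 kcal/mol of each other in the barrier, for each solvent. The nitrogen-bearing ring is drawn unchanged on both sides of the step.

Charges are IAO charges. The labelled atoms are the five carbons C5, C9, C7, C2 and C8 and the oxygen O4 of the chain; at them C8-C5 forms, O4-C7 breaks, C2-O4 rises to a double bond, C7-C9 rises to a double bond, C8-C2 drops to a single bond and C9-C5 drops to a single bond.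

At the transition state the labelled atoms bear 0.15 e more charge, signs aside, than at the reactant end of the path. Of every 100 steps computed alike whose labelled atoms bear over 0.10 e more charge, signs aside, at the transition state, acetonitrile in the conductor-like model lowers the barrier in 64, leaves it about the same in 20 and raises it in 16: this step is one of the 64 with the lower barrier; in SMD acetonitrile leaves this step's barrier about the same.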